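I start from the drawing: `CC[SiH2:5][CH2:6][C:3]#[N:4]>>CC[SiH2:5][N:4]=[C:3]=[CH2:6]`. Si5 carries an ethyl group and two hydrogens, and its fourth bond goes to C6. C6 is a methylene carbon with the cyano group on it, C3 joined to N4 by a triple bond. N4 stands at the end of the chain and carries no other group. On the right, Si5 is bonded to N4, and C6 is a methylene end with its two hydrogens.

Now I read off the changes. Si5-N4 is a new bond. Si5-C6 breaks. C6-C3 gains double-bond character. C3-N4 is drawn triple on the left and double on the right.

The step drawn here, read from left to right, is a 1,3 shift of silicon from carbon to nitrogen in alpha-silyl nitriles.

That settles the drawing, and I move on to the energy. I fix the structures: the saddle point and the minima on both sides were optimised at B3LYP-D3(BJ)/def2-SVP, and every other level is a single point on those structures. Two questions are open. How high is the saddle point above the reactant? How far does that number differ from one level to another?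

Energies are given in electronic energy at B3LYP-D3(BJ)/def2-SVP in the gas phase and a barrier is counted from the reactant at its lowest located minimum, unless something else is named.

My reference for all that comes is a barrier of 55.9 kcal/mol at B3LYP-D3(BJ)/def2-SVP in the gas phase, in electronic energy, above the reactant at its lowest located minimum. For the two ends of the step I write down an 8.1 kcal/mol reaction energy at B3LYP-D3(BJ)/def2-SVP in the gas phase, in electronic energy, between the reactant and the product, each at its lowest located minimum.

Now I keep the basis set and change the functional. The calculation gives a barrier of 58.0 kcal/mol at ωB97X-D/def2-SVP//B3LYP-D3(BJ)/def2-SVP in the gas phase, in electronic energy, above the reactant at its lowest located minimum. Between the two ends I note a 10.8 kcal/mol reaction energy at ωB97X-D/def2-SVP//B3LYP-D3(BJ)/def2-SVP in the gas phase, in electronic energy, between the reactant and the product, each at its lowest located minimum. I set the barrier beside my reference. Set against B3LYP-D3(BJ)/def2-SVP, ωB97X-D/def2-SVP//B3LYP-D3(BJ)/def2-SVP raises the barrier, counted from the reactant at its lowest located minimum, by 2.1 kcal/mol; both barriers are in electronic energy in the gas phase.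

Next I keep that functional and change the basis set. Here I get a barrier of 57.2 kcal/mol at ωB97X-D/6-311+G(d,p)//B3LYP-D3(BJ)/def2-SVP in the gas phase, in electronic energy, above the reactant at its lowest located minimum. The two ends come with an 11.6 kcal/mol reaction energy at ωB97X-D/6-311+G(d,p)//B3LYP-D3(BJ)/def2-SVP in the gas phase, in electronic energy, between the reactant and the product, each at its lowest located minimum. Again I go back to the reference. Set against B3LYP-D3(BJ)/def2-SVP, ωB97X-D/6-311+G(d,p)//B3LYP-D3(BJ)/def2-SVP raises the barrier, counted from the reactant at its lowest located minimum, by 1.3 kcal/mol; both barriers are in electronic energy in the gas phase.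

One level remains, with another functional and another basis set. I write down a barrier of 52.4 kcal/mol at ωB97M-V/def2-TZVP//B3LYP-D3(BJ)/def2-SVP in the gas phase, in electronic energy, above the reactant at its lowest located minimum. Beside it goes a 9.3 kcal/mol reaction energy at ωB97M-V/def2-TZVP//B3LYP-D3(BJ)/def2-SVP in the gas phase, in electronic energy, between the reactant and the product, each at its lowest located minimum. The reference comes in once more. Set against B3LYP-D3(BJ)/def2-SVP, ωB97M-V/def2-TZVP//B3LYP-D3(BJ)/def2-SVP lowers the barrier, counted from the reactant at its lowest located minimum, by 3.5 kcal/mol; both barriers are in electronic energy in the gas phase.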